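Trust nothing yet except the drawing: `COC(=O)C[N+:9](=[CH2:3])[O-:8].CC(C)[C:5]#[CH:6]>>COC(=O)C[N:9]1[CH2:3][CH:6]=[C:5](C(C)C)[O:8]1`. Read it atom by atom. N9 carries the positive formal charge and O8, bonded to it, the negative one. C3 is a methylene end, double-bonded to N9, with only hydrogens on it. The third group on N9 is a methylene that carries the methyl ester group, and neither of these takes part in any drawn bond change. In the alkyne, C6 is the terminal carbon and bears one hydrogen, while C5 bears the isopropyl group.

As drawn, from left to right, this step is a 1,3-dipolar cycloaddition of a nitrone to an alkyne.

The two sides of the drawing name the changes. C3-C6 forms and O8-C5 forms, which pairs C3 with the terminal carbon C6 and O8 with the substituted carbon C5. C3-N9 drops to a single bond. C6-C5, drawn triple on the left, is drawn double on the right. The formal charges on N9 and O8 are gone on the right. The product as drawn holds a five-membered ring, running N9, C3, C6, C5, O8, with the isopropyl group still on C5. The hydrogen on C6 and both hydrogens on C3 stay where they are in the drawing.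

Distances and energies have to come from the calculation. Unless something else is named, an energy here is an electronic energy at B3LYP-D3(BJ)/def2-SVP in the gas phase and a barrier is counted from the complex of the two partners. The bond orders are of Wiberg's kind, in the IAO basis.

A sceptic wants the atoms named ahead of any number. The pairs to watch are C3 with C6 and O8 with C5. Where do these four atoms stand near the start of the stretch? Once 1% of the stretch of the path in which the bonds change lies behind, the electronic energy at B3LYP-D3(BJ)/def2-SVP in the gas phase has come to 5.5 kcal/mol above the complex of the two partners; C3-C6 measures 2.67 Å (bond order 0.06), O8-C5 measures 2.54 Å (0.06).

The next thing to check is the saddle point. Where does the transition state lie? 37% of the stretch of the path in which the bonds change lies before the transition state. And what do C3-C6 and O8-C5 look like there? Once 37% of the stretch of the path in which the bonds change lies behind, the electronic energy at B3LYP-D3(BJ)/def2-SVP in the gas phase has come to 13.1 kcal/mol above the complex of the two partners; C3-C6 measures 2.18 Å (bond order 0.35), O8-C5 measures 2.21 Å (0.26).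

How high is the barrier, counted at two levels? The calculation gives a barrier that comes to 13.1 kcal/mol above the complex of the two partners, in electronic energy at B3LYP-D3(BJ)/def2-SVP in the gas phase, and beside it stands a barrier that comes to 16.2 kcal/mol above the complex of the two partners, in electronic energy at ωB97M-V/def2-TZVP//B3LYP-D3(BJ)/def2-SVP in the gas phase.

How far have the bond changes come at that saddle point? Judged by how far the bond changes have come at the transition state, 30% on average (under 40% early, over 60% late), the transition state is early; the per cent of the stretch says where it lies on the way, which is another measure. Along the path the bonds change in one stage.

What has become of C3-C6 and O8-C5 on the other side of the saddle point? Once 96% of the stretch of the path in which the bonds change lies behind, the electronic energy at B3LYP-D3(BJ)/def2-SVP in the gas phase has come to 34.5 kcal/mol below the complex of the two partners; C3-C6 measures 1.55 Å (bond order 0.98), O8-C5 measures 1.51 Å (0.92). The path goes on beyond the point at 96% of that stretch: the energy there is still 12.6 kcal/mol above the minimum at the product end of the path. The calculation finds a -47.1 kcal/mol reaction energy between the minima at the two ends of the path, in electronic energy at B3LYP-D3(BJ)/def2-SVP in the gas phase.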